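The bonds to be made and broken stand in this reaction: `FC(F)(F)[C:5]#[N+:4][O-:6].C[C:2](C1CC1)=[S:7]>>C[C@@:2]1(C2CC2)[O:6][N:4]=[C:5](C(F)(F)F)[S:7]1`. Two bonds form, C5-S7 and O6-C2, and no connection between atoms is lost.

The step drawn here, read from left to right, is a 1,3-dipolar cycloaddition of a nitrile oxide to a thiocarbonyl group.

What does each molecule bring? The first, `[O-:6][N+:4]#[C:5]C(F)(F)F`, is the nitrile oxide. Its reacting atoms make a chain that runs C5, N4, O6: C5 is triply bonded to N4, and N4 is singly bonded to O6. N4 carries a formal positive charge and O6 a formal negative one. The second molecule, `C[C:2](=[S:7])C1CC1`, holds the thiocarbonyl group, with C2 doubly bonded to S7.

Which groups sit at the reacting atoms? C5 bears a trifluoromethyl group, whose three fluorine atoms all stand on the one carbon attached to C5. N4 and O6 bear nothing beyond the atoms of the chain. C2 bears a methyl group and a cyclopropyl group, a three-membered carbon ring attached through one ring carbon. S7 bears nothing but C2. None of the reacting atoms carries a hydrogen.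

Where does each end of the chain go? C5 at one end bonds to the sulfur, and C5-S7 is the new bond there. O6 at the other end bonds to the carbon of the thiocarbonyl group, and O6-C2 is the new bond there.

What becomes of the bonds already present? The product is `C[C@@:2]1(C2CC2)[O:6][N:4]=[C:5](C(F)(F)F)[S:7]1`. In it S7-C2 drops to a single bond. C5-N4 is drawn double in the product and triple in the nitrile oxide. O6-N4 is drawn single on both sides. The product is drawn with no formal charges, and its ring runs C2, O6, N4, C5, S7 and back to C2. The trifluoromethyl group stays on C5. The methyl and cyclopropyl groups stay on C2, which ends with four different neighbours and is drawn with one configuration.

What do the reacting atoms form at the saddle point? There they form a ring of five atoms. The path was followed from that point down to both ends.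

How far a bond has come means the share that it has made of its change in Wiberg bond order between the path's two ends; energies are electronic, at B3LYP-D3(BJ)/def2-SVP, in the gas phase, counted from the complex of the two partners. 8.2 kcal/mol up to the saddle point, -32.9 kcal/mol from end to end of the path. The saddle point has C5-S7 at 2.32 Å (bond order 0.33) and O6-C2 at 2.76 Å (bond order 0.11).

There the two forming bonds have come 22% of their way on the mean; in its class, 72 steps computed alike, the median is 23% and eight of ten lie between 18% and 25%: this step lies inside that span. Of these steps the half with a reaction energy of -35.0 kcal/mol or under has its saddle points at a median of 20%, the other half at 24%: in this class the bonds have come less far at the saddle points of the more downhill steps; this step is of the less downhill half. From class to class: of the 167 classes computed alike, the third whose median reaction energies are the most downhill (-107.9 kcal/mol to -35.0 kcal/mol) has its classes' saddle points at a median of 26%, the middle third 39%, the third at the uphill end (-7.8 kcal/mol to +38.4 kcal/mol) 51%; this step's class, at -35.0 kcal/mol, is of the first third; for related steps textbooks know this direction, the more downhill the earlier the saddle point, as the Hammond postulate. Within 5 points of the median of this step's class: there lie eight of ten or more of its steps, and so much a next step of the class has to allow for; less far the more downhill that next step is. For steps of this kind the more reliable ωB97M-V/def2-TZVP puts the reaction energy about 10 kcal/mol lower than B3LYP-D3(BJ)/def2-SVP does, which would make it about -43 kcal/mol for this step. At ωB97M-V/def2-TZVP the median reaction energy for this step's class would be about -45 kcal/mol in place of -35.0 kcal/mol.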